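Which atoms does this step join, and what does the calculation make of its result? In the azide `Fc1cccc([N:8]=[N+:9]=[N-:3])c1`, a chain of three nitrogens hangs from a benzene ring by N8, and that ring carries a fluorine meta to N8. N3 is the free end of the chain and bears the formal negative charge, while the central N9 bears the formal positive charge. In the alkene `N#C[C:4](C#N)=[CH2:7]`, C4 carries two cyano groups and C7 is a methylene end, the two carbons being joined by a double bond. The product is `N#C[C:4]1(C#N)[N:3]=[N:9][N:8](c2cccc(F)c2)[CH2:7]1`.

The step drawn here, read from left to right, is a 1,3-dipolar cycloaddition of an azide to an alkene.

Two bonds form. N8-C7 is a new bond, from the nitrogen that bears the fluorinated ring to the methylene end of the alkene. N3-C4 is a new bond as well, from the free end of the azide chain to the carbon with the two cyano groups. C7-C4 and N8-N9 each drop to a single bond, and no pair of bonded atoms is parted outright. The product's new ring has five atoms: N8, N9, N3, C4 and C7. Its one double bond lies between N3 and N9. N8 now has three neighbours in the product, counting the carbon of the benzene ring, and the product is drawn with no formal charges.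

Reaction energies are differences between the separate, relaxed molecules of the two sides; both levels are run on one set of geometries, from B3LYP-D3(BJ)/def2-SVP; electronic energies in the gas phase are used throughout. This step's reaction energy reads -16.5 kcal/mol at B3LYP-D3(BJ)/def2-SVP and -10.6 kcal/mol at B3LYP-D3(BJ)/def2-TZVP; the shift is +5.9 kcal/mol. Over 636 counted steps of this class, the median shift is +6.8 kcal/mol, with eight of ten between +6.1 kcal/mol and +8.1 kcal/mol; among those counted, this step lies under that span. Given a further step of the class, the estimate of the reaction energy at B3LYP-D3(BJ)/def2-TZVP is the value at B3LYP-D3(BJ)/def2-SVP plus 6.8 kcal/mol, usually to within 1.3 kcal/mol, as far as that span reaches from the median; what the margin covers is the shift's spread among the counted steps, not the error of either level. For this step the rule yields -16.5 kcal/mol plus 6.8 kcal/mol, that is -9.7 kcal/mol; at B3LYP-D3(BJ)/def2-TZVP the calculation gives -10.6 kcal/mol, a gap of 0.9 kcal/mol, inside the margin; since the margin is the span's longer side, a step beyond the end nearer the median can still lie inside it.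

How often such an estimate holds was counted on some computed cases of the class; for further cases it may hold less often.

This step's reaction energy is better taken from ωB97M-V/def2-TZVP, which on the same geometries gives -20.4 kcal/mol.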